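`C[C@:9]1(c2ccc(F)cc2)[CH2:5][CH:4]=[N:7]1>>C/[C:9](c1ccc(F)cc1)=[N:7]\[CH:4]=[CH2:5]`

`CC(=O)O[C@:9]1(C)[CH2:5][CH:4]=[N:7]1>>CC(=O)O/[C:9](C)=[N:7]/[CH:4]=[CH2:5]`

Read from left to right, both reactions drawn here are of one class: each is a four-electron ring opening of a 1-azetine.

Both members share the same ring and the same bond changes. Each reactant is a four-membered ring of three carbons and one nitrogen, with one carbon-nitrogen double bond. Going round it by the labels: C9 is joined to C5, C5 is a methylene carbon joined to C4, C4 carries one hydrogen and is double-bonded to N7, and N7 is singly bonded to C9. C9 carries a methyl group in both members. No bond forms in either reaction; one breaks, C5-C9, and the ring opens there. In the same step C5-C4 rises to a double bond, C4-N7 drops to a single bond, and N7-C9 rises to a double bond.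

The one changed group is the second substituent on C9, and it stands directly on an atom that loses a bond. In the 4-fluorophenyl member it is a benzene ring joined to C9 through carbon, with fluorine para to C9. In the acetoxy member it is the acetoxy group, joined to C9 through its single-bonded oxygen. Each product is an open chain running C5, C4, N7, C9, with C5 a terminal methylene and C9 carrying the methyl group and the varied group.

A barrier means, for both members, the height above the reactant at its lowest located minimum; the geometries come from B3LYP-D3(BJ)/def2-SVP for both levels; which barrier is the lower is said only for gaps over 1.0 kcal/mol; all barriers here are electronic energies in the gas phase.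

The barriers at B3LYP-D3(BJ)/def2-SVP are 30.1 kcal/mol for the 4-fluorophenyl member and 28.8 kcal/mol for the acetoxy member, a gap of 1.3 kcal/mol with the acetoxy member as the lower.

The 4-fluorophenyl member's barrier stands at 28.7 kcal/mol and the acetoxy member's at 28.5 kcal/mol at B3LYP-D3(BJ)/def2-TZVP: the two lie 0.2 kcal/mol apart, too close to call.

With the change of level the 4-fluorophenyl member's barrier moves by -1.4 kcal/mol and the acetoxy member's by -0.3 kcal/mol; taken as the acetoxy member's barrier less the 4-fluorophenyl member's, the gap is -1.3 kcal/mol at B3LYP-D3(BJ)/def2-SVP and -0.2 kcal/mol at B3LYP-D3(BJ)/def2-TZVP, a move of 1.1 kcal/mol.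

Among 399 counted pairs that 336 reactions of the class form, the same change of level moves a barrier by 1.3 kcal/mol in the median and a pair's gap by 0.3 kcal/mol, sizes without sign; eight of ten gaps move by 1.0 kcal/mol or less; the order that is called at B3LYP-D3(BJ)/def2-SVP, in 266 pairs, stands at B3LYP-D3(BJ)/def2-TZVP in 243, is turned round in none and is too close to call in 23; this pair is among those counted.

Should a further pair of this class come up, carry the gap over from B3LYP-D3(BJ)/def2-SVP to B3LYP-D3(BJ)/def2-TZVP unchanged and allow 1.0 kcal/mol, which covers eight cases of ten; a single barrier is another matter: its median move, 1.3 kcal/mol, is at least twice the gap's, 0.3 kcal/mol; these numbers leave aside how near either level comes to the truth.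

For this pair the gap's move is 1.1 kcal/mol: beyond the 1.0 kcal/mol that covers eight cases of ten; the acetoxy member has the lower barrier at B3LYP-D3(BJ)/def2-SVP; at B3LYP-D3(BJ)/def2-TZVP the two are too close to call.

How often such an estimate holds was counted on some computed cases of the class; for further cases it may hold less often.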